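A synthetic chemist reads this one from the groups. The step as drawn is `COCc1cc[c:6]([O:1][C:8](C)=[S:9])cc1>>COCc1cc[c:6]([S:9][C:8](C)=[O:1])cc1`. Start on the left. Ring carbon C6 carries O1, and O1 is joined to C8. C8 bears a methyl group and a double bond to sulfur, S9. The oxygen sits between the ring and a thiocarbonyl carbon, and the sulfur is bonded to that carbon alone. The ring carbons flanking C6 carry only hydrogen. In the position para to C6 stands a methoxymethyl group, drawn the same on both sides of the arrow.

As drawn, from left to right, this step is a 1,3 shift of an aryl group from oxygen to sulfur in O-aryl thiono compounds.

On the right the same atoms are joined up differently. S9 sits on C6, and C8 bears O1 as its carbonyl oxygen, with the methyl group still in place. Reading the two drawings against each other, C6-S9 forms and C6-O1 breaks. O1-C8 rises to a double bond and C8-S9 drops to a single bond. C6 is the ring carbon that changes partners, and the rest of the ring comes through as drawn.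

That is all a drawing tells. The rest has to come from the calculation, and the things worth asking are what the step costs and how the atoms stand along the way. Here the level is B3LYP-D3(BJ)/def2-SVP in the gas phase, energies are told in electronic energy and a barrier is measured from the minimum at the reactant end of the path, save where something else is named. By bond order is meant the Wiberg bond order in the IAO basis, by charge the IAO charge.

Follow the path from the reactant end, and take C6 with its two partners, S9 and O1. The point at 1% of the stretch of the path in which the bonds change has an electronic energy at B3LYP-D3(BJ)/def2-SVP in the gas phase of 16.3 kcal/mol above the minimum at the reactant end of the path, with 2.60 Å for C6-S9 (bond order 0.06), 1.46 Å for C6-O1 (0.90).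

Where on the way does the transition state lie? The transition state comes at 48% of the stretch of the path in which the bonds change.

And how far have the bonds at C6 changed there? At the transition state the two forming and breaking bonds stand, on average, at 54% of their change in bond order; under 40% counts as early and over 60% as late, so it is central; the per cent of the stretch measures something else, the place on the way.

How high is the climb from the reactant? The calculation finds a barrier of 42.2 kcal/mol at B3LYP-D3(BJ)/def2-SVP in the gas phase, in electronic energy, above the minimum at the reactant end of the path. Beside that figure stands a barrier of 44.3 kcal/mol at ωB97M-V/def2-TZVP//B3LYP-D3(BJ)/def2-SVP in the gas phase, in electronic energy, above the minimum at the reactant end of the path. Along the path the bonds change in one stage.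

Back to C6, S9 and O1, at a point in the middle of the stretch. The point at 50% of the stretch of the path in which the bonds change has an electronic energy at B3LYP-D3(BJ)/def2-SVP in the gas phase of 42.2 kcal/mol above the minimum at the reactant end of the path, with 2.29 Å for C6-S9 (bond order 0.56), 1.89 Å for C6-O1 (0.41). The path goes on beyond the point at 50% of that stretch: the energy there is still 53.1 kcal/mol above the minimum at the product end of the path. The step as a whole comes with a -10.9 kcal/mol reaction energy at B3LYP-D3(BJ)/def2-SVP in the gas phase, in electronic energy, between the minima at the two ends of the path.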